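A: Take `C[C:2]1=[C:8](c2cccnc2)[CH2:7][S:5](=O)(=O)[CH2:4]1`. C2 bears a methyl group, C8 bears a pyridine ring, and the two are joined by the ring double bond. C4 is the methylene next to C2, C7 the methylene next to C8, and both are bonded to S5, which carries two oxygens. The ring has five atoms.

B: What has to change to reach the products?

A: C7-S5 and C4-S5 break, which releases `O=S=O`. C7-C8 rises to a double bond, C2-C4 rises to a double bond, and C8-C2 drops to a single bond. What remains is the diene `C=C(C)C(=C)c1cccnc1`.

B: Where do the structures of the path come from?

A: The saddle point and the minima on both sides were optimised at B3LYP-D3(BJ)/def2-SVP in gas phase. Every other level here is a single point on those structures.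

B: Then what is open? How high is the barrier at each level, and how far does the number differ from level to level?

A: Start at the level of the structures. What follows is electronic energy at B3LYP-D3(BJ)/def2-SVP in the gas phase wherever nothing else is named, with each barrier counted from the reactant at its lowest located minimum. For this step the calculation finds a barrier of 20.6 kcal/mol in electronic energy above the reactant at its lowest located minimum at B3LYP-D3(BJ)/def2-SVP in the gas phase.

B: What does another functional on the same basis set give?

A: That single point yields a barrier of 28.2 kcal/mol in electronic energy above the reactant at its lowest located minimum at PBE0-D3(BJ)/def2-SVP//B3LYP-D3(BJ)/def2-SVP in the gas phase.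

B: And with a change of basis set alone?

A: The step then has a barrier of 34.7 kcal/mol in electronic energy above the reactant at its lowest located minimum at PBE0-D3(BJ)/def2-TZVP//B3LYP-D3(BJ)/def2-SVP in the gas phase.

B: And a level that differs in both functional and basis set?

A: There the step has a barrier of 30.7 kcal/mol in electronic energy above the reactant at its lowest located minimum at ωB97X-D/6-311+G(d,p)//B3LYP-D3(BJ)/def2-SVP in the gas phase.

B: Now the reaction energies, in the same order of levels.

A: The level of the structures has a 10.2 kcal/mol reaction energy in electronic energy between the separate, relaxed molecules of the two sides at B3LYP-D3(BJ)/def2-SVP in the gas phase. Next comes a 22.1 kcal/mol reaction energy in electronic energy between the separate, relaxed molecules of the two sides at PBE0-D3(BJ)/def2-SVP//B3LYP-D3(BJ)/def2-SVP in the gas phase. Then comes a 27.9 kcal/mol reaction energy in electronic energy between the separate, relaxed molecules of the two sides at PBE0-D3(BJ)/def2-TZVP//B3LYP-D3(BJ)/def2-SVP in the gas phase. The remaining level brings a 15.0 kcal/mol reaction energy in electronic energy between the separate, relaxed molecules of the two sides at ωB97X-D/6-311+G(d,p)//B3LYP-D3(BJ)/def2-SVP in the gas phase.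

B: Back to the saddle point. Measured against the level of the structures, how large is each shift, and in which direction? Begin with the second functional.

A: Going from B3LYP-D3(BJ)/def2-SVP to PBE0-D3(BJ)/def2-SVP//B3LYP-D3(BJ)/def2-SVP, in electronic energy in the gas phase, raises the barrier, counted from the reactant at its lowest located minimum, by 7.6 kcal/mol.

B: And with the change of basis set?

A: Going from B3LYP-D3(BJ)/def2-SVP to PBE0-D3(BJ)/def2-TZVP//B3LYP-D3(BJ)/def2-SVP, in electronic energy in the gas phase, raises the barrier, counted from the reactant at its lowest located minimum, by 14.1 kcal/mol.

B: And the remaining level?

A: Going from B3LYP-D3(BJ)/def2-SVP to ωB97X-D/6-311+G(d,p)//B3LYP-D3(BJ)/def2-SVP, in electronic energy in the gas phase, raises the barrier, counted from the reactant at its lowest located minimum, by 10.2 kcal/mol.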